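`CC(=O)[C:3](C)=[N+:1]=[N-:4].COC[C:5]#[N:7]`

How can one saddle point have several different barriers?

The bonds to make are C3-C5 and N4-N7, in this step: `CC(=O)[C:3](C)=[N+:1]=[N-:4].COC[C:5]#[N:7]>>COC[C:5]1=[N:7][N:4]=[N:1][C@@:3]1(C)C(C)=O`. C3-N1 drops to a single bond. C5-N7, the triple bond of the cyano group, is drawn as a double bond in the product. C3 keeps its methyl group and its acetyl group, and the chain of three nitrogen and carbon links around it is tied shut, so a ring of five atoms closes: C3, N1, N4, N7 and C5.

The step drawn here, read from left to right, is a 1,3-dipolar cycloaddition of a diazo compound to a cyano group.

Now look at the saddle point between these two ends. How high is it? What happens to that height when we change the kind of energy we count? And what happens when the same geometries are given to another level of theory? Each question has its answer in a number, so we need a starting convention. Here it is: here the level is ωB97M-V/def2-TZVP//B3LYP-D3(BJ)/def2-SVP in the gas phase, energies are told in electronic energy and a barrier is measured from the separated molecules, save where something else is named.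

On that convention, the step carries a 22.0 kcal/mol barrier in electronic energy above the separated molecules at ωB97M-V/def2-TZVP//B3LYP-D3(BJ)/def2-SVP in the gas phase. Let us now walk through the kinds of energy, one at a time. With the zero-point term, the step carries a 23.2 kcal/mol barrier in electronic energy with zero-point energy above the separated molecules at ωB97M-V/def2-TZVP//B3LYP-D3(BJ)/def2-SVP in the gas phase. Enthalpy comes next, as a 22.4 kcal/mol barrier in enthalpy above the separated molecules at ωB97M-V/def2-TZVP//B3LYP-D3(BJ)/def2-SVP in the gas phase. Then we reach free energy, where the calculation places a 36.7 kcal/mol barrier in free energy (harmonic, 1 atm) above the separated molecules at ωB97M-V/def2-TZVP//B3LYP-D3(BJ)/def2-SVP in the gas phase. Treating the low modes differently gives a 37.1 kcal/mol barrier in free energy (low modes after Grimme, 1 atm) above the separated molecules at ωB97M-V/def2-TZVP//B3LYP-D3(BJ)/def2-SVP in the gas phase.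

One more choice remains. For a free energy of dissolved species, the standard state is the fixed reference concentration at which every species is counted. The harmonic treatment then gives a 34.8 kcal/mol barrier in free energy (harmonic, 1 M) above the separated molecules at ωB97M-V/def2-TZVP//B3LYP-D3(BJ)/def2-SVP in the gas phase. The low-mode treatment gives a 35.2 kcal/mol barrier in free energy (low modes after Grimme, 1 M) above the separated molecules at ωB97M-V/def2-TZVP//B3LYP-D3(BJ)/def2-SVP in the gas phase.

The same walk can be taken at the level that supplied the geometries, and there each stage comes as a shift. For the zero-point term, at B3LYP-D3(BJ)/def2-SVP in the gas phase, electronic energy with zero-point energy in place of electronic energy raises the barrier, counted from the separated molecules, by 1.2 kcal/mol. For enthalpy, at B3LYP-D3(BJ)/def2-SVP in the gas phase, enthalpy in place of electronic energy moves the barrier, counted from the separated molecules, by 0.4 kcal/mol: the two values count as about the same. For free energy, at B3LYP-D3(BJ)/def2-SVP in the gas phase, free energy (harmonic, 1 atm) in place of electronic energy raises the barrier, counted from the separated molecules, by 14.7 kcal/mol.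

Now keep the kind of energy and the geometries, and change only the level. Side by side, on the geometries optimised at B3LYP-D3(BJ)/def2-SVP, the saddle point's and those of the minima on both sides, the barrier in electronic energy above the separated molecules in the gas phase comes to 18.4 kcal/mol at B3LYP-D3(BJ)/def2-SVP, 22.4 kcal/mol at B3LYP-D3(BJ)/def2-TZVP, 20.4 kcal/mol at M06-2X/6-31G(d), 24.9 kcal/mol at M06-2X/def2-TZVP and 22.0 kcal/mol at ωB97M-V/def2-TZVP. Take these levels in turn against the one that supplied the geometries. First, set against B3LYP-D3(BJ)/def2-SVP, B3LYP-D3(BJ)/def2-TZVP//B3LYP-D3(BJ)/def2-SVP raises the barrier, counted from the separated molecules, by 4.0 kcal/mol; both barriers are in electronic energy in the gas phase. Next, set against B3LYP-D3(BJ)/def2-SVP, M06-2X/6-31G(d)//B3LYP-D3(BJ)/def2-SVP raises the barrier, counted from the separated molecules, by 2.0 kcal/mol; both barriers are in electronic energy in the gas phase. Finally, set against B3LYP-D3(BJ)/def2-SVP, M06-2X/def2-TZVP//B3LYP-D3(BJ)/def2-SVP raises the barrier, counted from the separated molecules, by 6.5 kcal/mol; both barriers are in electronic energy in the gas phase.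

Where does the step lead, once the ring has closed? The step has a 4.2 kcal/mol reaction energy in electronic energy between the minima at the two ends of the path at B3LYP-D3(BJ)/def2-SVP in the gas phase. It also has a -1.0 kcal/mol reaction energy in electronic energy between the minima at the two ends of the path at ωB97M-V/def2-TZVP//B3LYP-D3(BJ)/def2-SVP in the gas phase.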